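`CCC[C:6]#[N+:7][S-:2].CS[CH:1]=[CH2:4]>>CCC[C:6]1=[N:7][S:2][CH2:4][C@@H:1]1SC`

`CCC[C:6]#[N+:7][S-:2].c1cc([CH:1]=[CH2:4])co1>>CCC[C:6]1=[N:7][S:2][CH2:4][C@@H:1]1c1ccoc1`

As drawn, from left to right, either reaction is a 1,3-dipolar cycloaddition of a nitrile sulfide to an alkene.

One group separates the two reactions: the substituent on C1 of the alkene. In the methylthio member, C1 carries a sulfur atom bearing a methyl group; this sulfur is unlabelled and is a different atom from S2. In the 3-furyl member, C1 carries a furan ring, attached through a ring carbon. The nitrile sulfide is the same in both members: a chain of C6, N7 and S2, with a triple bond between C6 and N7, a formal positive charge on N7, a formal negative charge on S2, and a propyl chain on C6. The alkene ends in an unsubstituted methylene carbon, C4, double-bonded to C1. In both members two bonds form, C6-C1 and S2-C4, and none is drawn as breaking. C1-C4 drops to a single bond, and C6-N7 is drawn as a double bond in the product. The changed group stands directly on C1, an atom that takes one of the new bonds, and C4 is its next neighbour but one. Each product is a five-membered ring holding a sulfur atom bonded to a nitrogen atom, and a carbon-nitrogen double bond. Its atoms run S2, N7, C6, C1, C4, with C1 drawn as a stereocentre.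

Gaps of 1.0 kcal/mol or less are left uncalled; the energies at both levels rest on the geometries optimised at B3LYP-D3(BJ)/def2-SVP; the numbers compared are electronic energies in the gas phase; either member's barrier starts from the separated molecules. The barriers at B3LYP-D3(BJ)/def2-SVP are 5.6 kcal/mol for the methylthio member and 2.3 kcal/mol for the 3-furyl member, a gap of 3.3 kcal/mol with the 3-furyl member as the lower. At B3LYP-D3(BJ)/def2-TZVP the calculation gives 9.0 kcal/mol for the methylthio member and 5.5 kcal/mol for the 3-furyl member, a gap of 3.5 kcal/mol with the 3-furyl member as the lower. The change from B3LYP-D3(BJ)/def2-SVP to B3LYP-D3(BJ)/def2-TZVP moves the methylthio member's barrier by +3.4 kcal/mol and the 3-furyl member's by +3.2 kcal/mol; with its sign, as the 3-furyl member's barrier less the methylthio member's, the gap reads -3.3 kcal/mol and then -3.5 kcal/mol: a move of 0.2 kcal/mol. Across 522 counted pairs of 364 reactions in this class, a gap moves by 0.4 kcal/mol in the median where a barrier moves by 2.7 kcal/mol (sizes alone), and by 0.8 kcal/mol or less in eight pairs of ten; of the 284 pairs whose gap is called at B3LYP-D3(BJ)/def2-SVP, the order at B3LYP-D3(BJ)/def2-TZVP is the same in 254, the reverse in none and too close to call in 30; this pair is one of those counted. As for a further pair of this class, the estimate of the gap at B3LYP-D3(BJ)/def2-TZVP is the gap at B3LYP-D3(BJ)/def2-SVP, to within 0.8 kcal/mol in eight cases of ten; the barriers themselves move at least twice as far: 2.7 kcal/mol in the median against 0.4 kcal/mol; how true either level is lies outside these numbers. Here the gap moves by 0.2 kcal/mol, which is within the allowance of 0.8 kcal/mol; the 3-furyl member has the lower barrier at B3LYP-D3(BJ)/def2-SVP and at B3LYP-D3(BJ)/def2-TZVP alike: the order holds.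

How often such an estimate holds was counted on some computed cases of the class; for further cases it may hold less often.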